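How much does the barrier of this step depend on the level of theory you choose?

Let us start from the drawing, and take it slowly: `C[C@H:3](c1cccc(C#N)c1)/[CH:5]=[CH:1]\[CH:4]=[CH2:8]>>C/[C:3](c1cccc(C#N)c1)=[CH:5]/[CH:1]=[CH:4]\[CH3:8]`. On the left, C3 carries H3, a methyl group and a benzene ring bearing a cyano group. C3 is also joined to C5, the start of a chain that runs through C1 and C4 and ends in the methylene group at C8. C5 and C1 share a double bond, and so do C4 and C8. On the right, the former H3 stands on C8, so H3-C8 forms and H3-C3 breaks. In the chain, C3-C5 rises to a double bond and C5-C1 drops to a single bond. C1-C4 rises to a double bond and C4-C8 drops to a single bond.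

The step drawn here, read from left to right, is a [1,5]-sigmatropic hydrogen shift.

The saddle point and the minima on both sides were optimised at B3LYP-D3(BJ)/def2-SVP, and every other level is a single point on those geometries. How high is the barrier on these structures, and how far does the number differ from level to level? And what does each level give for the reaction energy?

Unless something else is named, barriers are counted from the reactant at its lowest located minimum and given in electronic energy, in the gas phase, at B3LYP-D3(BJ)/def2-SVP. The reference for the comparison is a barrier of 33.5 kcal/mol at B3LYP-D3(BJ)/def2-SVP in the gas phase, in electronic energy, above the reactant at its lowest located minimum. The first single point brings a barrier of 37.4 kcal/mol at B3LYP/6-31G(d)//B3LYP-D3(BJ)/def2-SVP in the gas phase, in electronic energy, above the reactant at its lowest located minimum. Another functional on that same basis set brings a barrier of 36.7 kcal/mol at M06-2X/6-31G(d)//B3LYP-D3(BJ)/def2-SVP in the gas phase, in electronic energy, above the reactant at its lowest located minimum. That functional on a new basis set gives a barrier of 37.3 kcal/mol at M06-2X/6-311+G(d,p)//B3LYP-D3(BJ)/def2-SVP in the gas phase, in electronic energy, above the reactant at its lowest located minimum. A further functional on this basis set gives a barrier of 37.5 kcal/mol at ωB97X-D/6-311+G(d,p)//B3LYP-D3(BJ)/def2-SVP in the gas phase, in electronic energy, above the reactant at its lowest located minimum. The same functional on one more basis set comes to a barrier of 37.9 kcal/mol at ωB97X-D/def2-TZVP//B3LYP-D3(BJ)/def2-SVP in the gas phase, in electronic energy, above the reactant at its lowest located minimum.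

Now the reaction energies, in the same order. The reference here is a -6.4 kcal/mol reaction energy at B3LYP-D3(BJ)/def2-SVP in the gas phase, in electronic energy, between the reactant and the product, each at its lowest located minimum. The first single point brings a -7.5 kcal/mol reaction energy at B3LYP/6-31G(d)//B3LYP-D3(BJ)/def2-SVP in the gas phase, in electronic energy, between the reactant and the product, each at its lowest located minimum. Next stands a -6.2 kcal/mol reaction energy at M06-2X/6-31G(d)//B3LYP-D3(BJ)/def2-SVP in the gas phase, in electronic energy, between the reactant and the product, each at its lowest located minimum. Then comes a -4.9 kcal/mol reaction energy at M06-2X/6-311+G(d,p)//B3LYP-D3(BJ)/def2-SVP in the gas phase, in electronic energy, between the reactant and the product, each at its lowest located minimum. After that we have a -4.9 kcal/mol reaction energy at ωB97X-D/6-311+G(d,p)//B3LYP-D3(BJ)/def2-SVP in the gas phase, in electronic energy, between the reactant and the product, each at its lowest located minimum. The series closes with a -5.1 kcal/mol reaction energy at ωB97X-D/def2-TZVP//B3LYP-D3(BJ)/def2-SVP in the gas phase, in electronic energy, between the reactant and the product, each at its lowest located minimum.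

Finally, set each barrier against the one from the geometry's own level, again in the same order. To begin, in electronic energy in the gas phase, the change from B3LYP-D3(BJ)/def2-SVP to B3LYP/6-31G(d)//B3LYP-D3(BJ)/def2-SVP raises the barrier, counted from the reactant at its lowest located minimum, by 3.9 kcal/mol. Next, in electronic energy in the gas phase, the change from B3LYP-D3(BJ)/def2-SVP to M06-2X/6-31G(d)//B3LYP-D3(BJ)/def2-SVP raises the barrier, counted from the reactant at its lowest located minimum, by 3.2 kcal/mol. Then, in electronic energy in the gas phase, the change from B3LYP-D3(BJ)/def2-SVP to M06-2X/6-311+G(d,p)//B3LYP-D3(BJ)/def2-SVP raises the barrier, counted from the reactant at its lowest located minimum, by 3.8 kcal/mol. After that, in electronic energy in the gas phase, the change from B3LYP-D3(BJ)/def2-SVP to ωB97X-D/6-311+G(d,p)//B3LYP-D3(BJ)/def2-SVP raises the barrier, counted from the reactant at its lowest located minimum, by 4.0 kcal/mol. And to close the series, in electronic energy in the gas phase, the change from B3LYP-D3(BJ)/def2-SVP to ωB97X-D/def2-TZVP//B3LYP-D3(BJ)/def2-SVP raises the barrier, counted from the reactant at its lowest located minimum, by 4.4 kcal/mol.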